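The bonds to be made, and the double bonds to be reduced to single bonds, can all be read off this drawing: `O=[C:3]=[CH:8]Br.CCOC[CH:2]=[O:7]>>CCOC[C@@H:2]1[C@H:8](Br)[C:3](=O)[O:7]1`. The step drawn here, read from left to right, is a [2+2] cycloaddition of a ketene with a carbonyl compound to a beta-lactone.

The ketene is bromoketene, `O=[C:3]=[CH:8]Br`. C3 is its central carbon, doubly bonded to C8 on one side and to an unlabelled oxygen on the other. C8 is the end carbon, and it carries one bromine and one hydrogen. The carbonyl compound is ethoxyacetaldehyde, `CCOC[CH:2]=[O:7]`, an aldehyde. C2 is its carbonyl carbon, doubly bonded to O7. C2 also carries one hydrogen and an ethoxymethyl group, which is a methylene carbon joined through an ether oxygen to an ethyl group.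

Two bonds form between the two molecules. C8-C2 links the end carbon of the ketene to the carbonyl carbon of the aldehyde. C3-O7 links the central carbon of the ketene to the aldehyde oxygen. Each molecule also gives up a double bond: C8-C3 drops to a single bond, and C2-O7 drops to a single bond. All of these changes fall on four atoms: C2, C3, C8 and O7. The bromine stays on C8, the unlabelled oxygen stays doubly bonded to C3, and the ethoxymethyl group stays on C2 with its ether oxygen untouched.

New in the product, `CCOC[C@@H:2]1[C@H:8](Br)[C:3](=O)[O:7]1`, is a four-membered ring of C2, C8, C3 and O7. C3 now bears the ring oxygen O7 and its doubly bonded oxygen, which makes it the carbonyl carbon of a cyclic ester. C8 bears the bromine and a hydrogen, and C2 bears the ethoxymethyl group and a hydrogen. Both C2 and C8 are drawn as stereocentres, each with a defined configuration.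

Counted from the separated molecules; in this class two molecules meet at the saddle point; all at B3LYP-D3(BJ)/def2-SVP, geometries and harmonic frequencies too, as ideal gases at 298.15 K and 1 atm each. The Gibbs free energy of activation is the electronic barrier plus the changes in zero-point energy and thermal enthalpy, plus the entropy term, which is minus the temperature times the change in entropy. The barrier goes from 15.7 kcal/mol in electronic energy to 29.7 kcal/mol in free energy: by +14.0 kcal/mol. The entropy term alone comes to +12.7 kcal/mol: at the saddle point two molecules move as one unit, and free motion has turned into vibration. 380 reactions of the class are counted: their median correction is +14.2 kcal/mol, and four of five run from +13.6 kcal/mol to +15.1 kcal/mol; here it lies inside that range. Among these reactions a correction of +14.2 kcal/mol brought the electronic barrier to the one in free energy, within a margin of 0.9 kcal/mol, in at least four cases in five. Here: 29.9 kcal/mol by the sum, 29.7 kcal/mol by the calculation: 0.2 kcal/mol apart, inside the margin.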